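A nitrogen lone pair reaching for an alkene carbon: that is what the forecaster thought on seeing `C=[C:8](/[C:5](C)=[CH:7]\C)[NH2:6]` turn into `C=[C:8]1[C-:5](C)[C@H:7](C)[NH2+:6]1`. I follow that line before I look at any number.

I read the drawing for myself. N6 sits on C8. C8 is joined to C5, and C5 is joined to C7. N6-C7 forms, and a ring of four atoms closes. No hydrogen moves. The product is drawn with a positive formal charge on N6 and a negative one on C5.

Now the forecaster's reasoning. The forecaster reasoned that the lone pair of the amine is partly spread into the neighbouring methylene group, so the nitrogen should attack weakly. It reasoned that the attacked double bond carries only alkyl groups and an aminovinyl group, and nothing that would pull electrons toward C5. The forecaster thought that the new negative charge would find only allylic support. It expected the small ring to cost energy along the whole path. It expected the separated charges to go unscreened with no solvent around. From all this the forecaster concluded that the step should run strongly against the energy gradient. It expected a transition state that would look like the product, with the new bond already short. The barrier, it argued, should pay for charge separation, lost conjugation and ring closure at once.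

I turn to the calculated geometry. At the saddle point the calculation gives N6-C7 at 1.83 Å at the transition state, and the path ends with N6-C7 at 1.54 Å at the product end of the path. The path has a single stage.

How far have the electrons moved? A word on definitions: the charges are IAO charges and the bond orders are of Wiberg's kind, in the IAO basis, at B3LYP-D3(BJ)/def2-SVP. The calculation gives a bond order of 0.61 for N6-C7 at the transition state. N6-C7 has covered 68% of the way to its product bond order. The two neighbouring carbon-carbon bonds show a bond order of 1.21 for C5-C7 and a bond order of 1.31 for C8-C5. For the nitrogen the calculation gives -0.49 e on N6 at the reactant end of the path and then -0.32 e on N6 at the transition state. For the attacked carbon it gives -0.14 e on C7 at the reactant end of the path and then 0.06 e on C7 at the transition state.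

Now I need the energies. The convention: energies are given in electronic energy at ωB97M-V/def2-TZVP//B3LYP-D3(BJ)/def2-SVP in the gas phase, unless something else is named, and a barrier is counted from the minimum at the reactant end of the path. For the whole step the calculation gives a reaction energy of 58.0 kcal/mol in electronic energy between the minima at the two ends of the path at ωB97M-V/def2-TZVP//B3LYP-D3(BJ)/def2-SVP in the gas phase. As for the climb, the same saddle point gives a barrier in electronic energy above the minimum at the reactant end of the path in the gas phase of 67.8 kcal/mol at B3LYP-D3(BJ)/def2-SVP, 70.3 kcal/mol at M06-2X/def2-TZVP and 69.0 kcal/mol at ωB97M-V/def2-TZVP.

I go through the guesses one by one. On the new bond: the blind forecast of 1.80 Å for N6-C7 at the transition state came out 0.03 Å too short, which counts as a hit. On the place of the saddle point along the path: the blind forecast that the transition state would be late holds: the transition state is late. On the height: the blind forecast of 55.0 kcal/mol for the barrier in electronic energy above the minimum at the reactant end of the path at ωB97M-V/def2-TZVP//B3LYP-D3(BJ)/def2-SVP in the gas phase came out 14.0 kcal/mol too low.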